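Let us put the step on the board: `COC(=O)[c:5]1[n:1][n:9][n:3](C(F)(F)F)[n:7]1>>COC(=O)[C:5]#[N+:7][N-:3]C(F)(F)F.[N:1]#[N:9]`. As drawn, from left to right, this step is a loss of dinitrogen from a 2,5-disubstituted tetrazole to a nitrile imine.

The forecaster reasoned at once that the ring would have to give up its delocalization, and it judged that loss to be the main cost of the step. Let us read the drawing slowly, atom by atom, the way anyone at this board can. The ring has five atoms, and going around it we meet C5, N1, N9, N3 and N7. C5 carries the ester group and N3 carries the trifluoromethyl group. Two ring bonds break, C5-N1 and N3-N9. The two atoms that leave, N1 and N9, are neighbours in the ring and go off as dinitrogen. N7 stays bonded to both C5 and N3, so the remaining chain runs from the ester group through C5, N7 and N3 to the trifluoromethyl group. In that product C5 is triply bonded to N7, N7 bears a formal positive charge and N3 bears a formal negative charge.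

Now the substituents. The forecaster expected the ester group to conjugate with the developing nitrile imine. That conjugation should stabilize the transition state somewhat. The trifluoromethyl group was thought to pull both ways. It should stabilize the negative charge gathering on N3, and it should also weaken the lone-pair donation that the nitrile imine needs. The forecaster judged its net effect to be roughly neutral to mildly helpful. The forecaster concluded that the cost of the ring would remain the main term in the barrier.

Then the geometry. The forecaster thought that N3-N9 would be the weaker of the two breaking bonds. It expected that bond to have stretched less at the saddle point. The forecaster reasoned that breaking C5-N1 would need more reorganization of the carbon toward linearity, so it expected that bond to have stretched further. Both bonds should be beyond bonding distance and still short of full separation. The forecaster concluded that the transition state would sit midway between ring and fragments, which it called central.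

Now to the computed transition state, taking the two breaking bonds one at a time. For the carbon-nitrogen bond of the ring, we begin with a C5-N1 distance of 1.37 Å at the reactant end of the path and arrive at a C5-N1 distance of 1.75 Å at the transition state. The forecast of 2.15 Å for C5-N1 was 0.40 Å too long. Next comes the nitrogen-nitrogen bond of the ring, where we begin with an N3-N9 distance of 1.34 Å at the reactant end of the path and arrive at an N3-N9 distance of 2.39 Å at the transition state. The forecast of 1.95 Å for N3-N9 was 0.44 Å too short.

Distances are one measure, and the electrons give us another. By bond order is meant the Wiberg bond order in the IAO basis, by charge the IAO charge, at B3LYP-D3(BJ)/def2-SVP. How far have the breaking bonds come? The saddle point has a bond order of 0.52 for C5-N1 at the transition state and a bond order of 0.19 for N3-N9. C5-N1 has made 60% of its change in bond order, and N3-N9 has made 85% of its change in bond order. The two breaking bonds have made 73% of their change in bond order on average. The blind forecast that the transition state would be central does not hold: this is a late transition state. N3-N9 is further along than C5-N1 at the transition state. Along the path N3-N9 changes before C5-N1. The path runs in two stages through a single transition state, with no minimum between them.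

What does the motion at the saddle point look like? The structure has a single imaginary frequency of 429i cm-1, and of the stretching of the two breaking bonds in the imaginary mode, C5-N1 makes up 96%. On the side of the bonds that strengthen, the same structure has a bond order of 1.83 for C5-N7 at the transition state and a bond order of 2.66 for N9-N1.

That leaves the energies, and we need a convention for them on the board. The level is ωB97M-V/def2-TZVP//B3LYP-D3(BJ)/def2-SVP in the gas phase and the energies are given in free energy (harmonic, 1 M), unless something else is named; a barrier is counted from the reactant at its lowest located minimum. The step as a whole comes to a -4.5 kcal/mol reaction energy in free energy (harmonic, 1 M) between the separate, relaxed molecules of the two sides at ωB97M-V/def2-TZVP//B3LYP-D3(BJ)/def2-SVP in the gas phase. For the climb to the saddle point, the calculation gives a 30.2 kcal/mol barrier in free energy (harmonic, 1 M) above the reactant at its lowest located minimum at ωB97M-V/def2-TZVP//B3LYP-D3(BJ)/def2-SVP in the gas phase. The blind forecast of 37.0 kcal/mol for the barrier in free energy (harmonic, 1 M) above the reactant at its lowest located minimum at ωB97M-V/def2-TZVP//B3LYP-D3(BJ)/def2-SVP in the gas phase was 6.8 kcal/mol too high.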